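`O=c1o[cH:1][cH:3][cH:2][cH:4]1.Cl[CH:6]=[CH2:5]>>O=C1O[C@H:1]2[CH:3]=[CH:2][C@@H:4]1[C@H:6](Cl)[CH2:5]2`

`O=c1o[cH:1][cH:3][cH:2][cH:4]1.C1CC1[CH:6]=[CH2:5]>>O=C1O[C@@H:1]2[CH:3]=[CH:2][C@H:4]1[C@@H:6](C1CC1)[CH2:5]2`

Read from left to right, both reactions drawn here are of one class: each is a Diels-Alder reaction of a 2-pyrone with an alkene.

In both the chloro member and the cyclopropyl member the diene is the same molecule, the pyrone, a six-membered unsaturated lactone. Its ring oxygen is bonded to C1 and its carbonyl carbon to C4, and the chain C1, C3, C2, C4 closes the ring between these two ends. The alkene in each member has a methylene end, C5, and a substituted end, C6. Two bonds form in both reactions: C4-C6 and C1-C5. C2-C3 rises to a double bond, while C4-C2, C3-C1 and C6-C5 each drop to a single bond. As drawn, no bond breaks. The one group that differs stands on C6, an atom of the new bond C4-C6: a chlorine atom in the chloro member, a cyclopropyl ring joined through one of its carbons in the cyclopropyl member. Each product is a bicyclic lactone with C1 and C4 as bridgeheads, linked by the lactone unit, by C3 and C2, and by C5 and C6. The chloro member's product carries chlorine on C6, the cyclopropyl member's the intact three-membered ring.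

The zero of both barriers is the separated molecules; two barriers that lie 1.0 kcal/mol or less apart count as too close to call; the energies in both media rest on the geometries optimised in the gas phase; every barrier below is an electronic energy at B3LYP-D3(BJ)/def2-SVP. In the gas phase the calculation gives 17.2 kcal/mol for the chloro member and 16.4 kcal/mol for the cyclopropyl member; with 0.8 kcal/mol between the two, the barriers are too close to call. For the chloro member the barrier in a conductor-like polarizable continuum model of acetonitrile is 17.7 kcal/mol, for the cyclopropyl member it is 16.5 kcal/mol; the cyclopropyl member's is the lower by 1.2 kcal/mol. With the change of medium the chloro member's barrier moves by +0.5 kcal/mol and the cyclopropyl member's by +0.1 kcal/mol; with its sign, as the cyclopropyl member's barrier less the chloro member's, the gap reads -0.8 kcal/mol and then -1.2 kcal/mol: a move of 0.4 kcal/mol. For the 178 pairs counted in this class, which 125 reactions make up, a single barrier moves by a median of 0.6 kcal/mol, the gap of a pair by a median of 0.7 kcal/mol, signs left aside; eight of ten gaps stay within 1.2 kcal/mol; among the 128 pairs with a called gap in the gas phase the order is the same in the conductor-like model of acetonitrile for 111, the other way round for none and too close to call for 17; this pair is one of those counted. For a further pair of this class, the gap in the conductor-like model of acetonitrile is estimated as the gap in the gas phase, plus or minus 1.2 kcal/mol in eight cases of ten; a barrier's own median move, 0.6 kcal/mol, does not exceed a gap's 0.7 kcal/mol; these numbers leave aside how near the continuum model comes to the truth. With 0.4 kcal/mol, the move of this pair's gap lies within the allowance of 1.2 kcal/mol; too close to call in the gas phase, the pair's order is called in the conductor-like model of acetonitrile: the cyclopropyl member has the lower barrier.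

How often such an estimate holds was counted on some computed cases of the class; for further cases it may hold less often.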